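Student: Can you walk me through `O=C1CC[N+:9](=[CH2:1])[N-:3]1.COC(=O)[CH:5]=[CH2:8]>>COC(=O)[C@@H:5]1[N:3]2C(=O)CC[N:9]2[CH2:1][CH2:8]1` from the left side to the right?

Tutor: Let us start with the bonds that have to be made and broken. C1-C8 forms, and N3-C5 forms. C1-N9 drops to a single bond, and C8-C5 drops to a single bond.

Now read the two molecules on the left. The cyclic partner, `[CH2:1]=[N+:9]1CCC(=O)[N-:3]1`, is a five-membered ring built from a carbonyl carbon, two methylene groups and two nitrogens. N9 carries the formal plus charge and a double bond out of the ring to the methylene carbon C1. N3 carries the formal minus charge and stands between N9 and the carbonyl carbon. In the alkene partner, `[CH2:8]=[CH:5]C(=O)OC`, C8 is the terminal methylene carbon of the double bond, and C5 is the carbon that bears the ester group.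

Compare the labels on the right side: C1 is joined to C8 and N3 is joined to C5. The right side holds two five-membered rings that share the bond between the two nitrogens. The ester group stays on C5, which is now a ring carbon next to N3.

As drawn, from left to right, this step is a 1,3-dipolar cycloaddition of an azomethine imine to an alkene.

Two conventions now, for everything that is to come. Energies are given in electronic energy at B3LYP-D3(BJ)/def2-SVP in the gas phase and a barrier is counted from the complex of the two partners, unless something else is named. The transition state computed for this step is the exo one. The bond orders are of Wiberg's kind, in the IAO basis.

Look at the pairs C1, C8 and N3, C5: once 3% of the stretch of the path in which the bonds change lies behind, the electronic energy at B3LYP-D3(BJ)/def2-SVP in the gas phase has come to 3.6 kcal/mol above the complex of the two partners; C1-C8 measures 2.75 Å (bond order 0.07), N3-C5 measures 2.69 Å (0.05).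

Where does the transition state lie? The transition state comes at 41% of the stretch of the path in which the bonds change. How high does it stand? In the calculation it carries a 10.4 kcal/mol barrier in electronic energy above the complex of the two partners at B3LYP-D3(BJ)/def2-SVP in the gas phase. The second value beside it is a 13.7 kcal/mol barrier in electronic energy above the complex of the two partners at ωB97M-V/def2-TZVP//B3LYP-D3(BJ)/def2-SVP in the gas phase.

And is this transition state early or late by the bond orders? Early or late is judged here by the bond orders: on average the two forming bonds have come 35% of their way at the transition state (early under 40%, late over 60%), which makes it early; the place on the way, in per cent of the stretch, is a second measure.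

Do C1-C8 and N3-C5 change together, or one after the other? Along the path N3-C5 lags behind C1-C8. At which place on the stretch does each new bond reach its midpoint? C1-C8 is half changed at 43% of the stretch of the path in which the bonds change, and N3-C5 is half changed at 66% of that stretch. The path runs in one stage.

Now return to the same two pairs, C1 with C8 and N3 with C5: once 73% of the stretch of the path in which the bonds change lies behind, the electronic energy at B3LYP-D3(BJ)/def2-SVP in the gas phase has come to 2.1 kcal/mol below the complex of the two partners; C1-C8 measures 1.59 Å (bond order 0.91), N3-C5 measures 2.03 Å (0.57).

Note that at 73% of that stretch the path is not yet at its end: the energy there lies 27.1 kcal/mol above the minimum at the product end of the path. Overall, the step carries a reaction energy that comes to -29.2 kcal/mol in electronic energy between the minima at the two ends of the path at B3LYP-D3(BJ)/def2-SVP in the gas phase.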